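`CC(=O)[N-:9][N+:1](C)=[CH2:7].C[C:2]#[C:6]C(F)(F)F`

Two new bonds have to be made: C7-C6 forms and N9-C2 forms. No bond is broken outright. In `CC(=O)[N-:9][N+:1](C)=[CH2:7]` the methylene carbon C7 is doubly bonded to the positively charged N1, and N1 is joined to the negatively charged N9, which carries the acetyl group. In `C[C:2]#[C:6]C(F)(F)F` C2 bears a methyl group and C6 the trifluoromethyl group. As drawn, C7-N1 drops to a single bond and the triple bond C6-C2 becomes the double bond of the product `CC(=O)[N:9]1[N:1](C)[CH2:7][C:6](C(F)(F)F)=[C:2]1C`, a ring of five atoms.

How high is the saddle point of this step, and what does the answer depend on once the geometry is fixed? A convention has to be set down at this point: the level is ωB97M-V/def2-TZVP//B3LYP-D3(BJ)/def2-SVP in the gas phase and the energies are given in electronic energy, unless something else is named; a barrier is counted from the complex of the two partners.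

What is the bare climb? The calculation finds a barrier of 12.4 kcal/mol in electronic energy above the complex of the two partners at ωB97M-V/def2-TZVP//B3LYP-D3(BJ)/def2-SVP in the gas phase.

What does the zero-point energy do to it? With the vibrational ground levels included, going from electronic energy to electronic energy with zero-point energy at B3LYP-D3(BJ)/def2-SVP in the gas phase moves the barrier, counted from the complex of the two partners, by 0.7 kcal/mol, which counts as about the same. The computed value is then a barrier of 13.1 kcal/mol in electronic energy with zero-point energy above the complex of the two partners at ωB97M-V/def2-TZVP//B3LYP-D3(BJ)/def2-SVP in the gas phase.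

And the thermal terms of the enthalpy? Here going from electronic energy to enthalpy at B3LYP-D3(BJ)/def2-SVP in the gas phase moves the barrier, counted from the complex of the two partners, by 0.5 kcal/mol, which counts as about the same. This corresponds to a barrier of 11.9 kcal/mol in enthalpy above the complex of the two partners at ωB97M-V/def2-TZVP//B3LYP-D3(BJ)/def2-SVP in the gas phase.

What happens on passing to the free energy? In the harmonic treatment, going from electronic energy to free energy (harmonic, 1 atm) at B3LYP-D3(BJ)/def2-SVP in the gas phase raises the barrier, counted from the complex of the two partners, by 4.4 kcal/mol. The same saddle point now stands at a barrier of 16.8 kcal/mol in free energy (harmonic, 1 atm) above the complex of the two partners at ωB97M-V/def2-TZVP//B3LYP-D3(BJ)/def2-SVP in the gas phase.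

How much of this rests on the softest vibrations? When they are handled after Grimme, going from electronic energy to free energy (low modes after Grimme, 1 atm) at B3LYP-D3(BJ)/def2-SVP in the gas phase raises the barrier, counted from the complex of the two partners, by 2.6 kcal/mol. The model then yields a barrier of 15.0 kcal/mol in free energy (low modes after Grimme, 1 atm) above the complex of the two partners at ωB97M-V/def2-TZVP//B3LYP-D3(BJ)/def2-SVP in the gas phase.

One choice remains, the standard state. The standard state of a free energy for dissolved species is a concentration of one mole per litre, in place of the pressure of one atmosphere used for gases. Does the change of standard state touch a barrier that is counted from a complex? With the low modes after Grimme the result is a barrier of 15.0 kcal/mol in free energy (low modes after Grimme, 1 M) above the complex of the two partners at ωB97M-V/def2-TZVP//B3LYP-D3(BJ)/def2-SVP in the gas phase. In the harmonic treatment the step shows a barrier of 16.8 kcal/mol in free energy (harmonic, 1 M) above the complex of the two partners at ωB97M-V/def2-TZVP//B3LYP-D3(BJ)/def2-SVP in the gas phase.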